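`N#CC[C:7]1=[CH:8][CH:1]=[CH:9][C@@H:3]1[SiH3:6]`

The bonds to be made and broken are the ones you read off this drawing, at the labelled atoms Si6, C9 and C3: `N#CC[C:7]1=[CH:8][CH:1]=[CH:9][C@@H:3]1[SiH3:6]>>N#CC[C:7]1=[CH:3][C@@H:9]([SiH3:6])[CH:1]=[CH:8]1`. As drawn, from left to right, this step is a [1,5]-sigmatropic shift of a silyl group around a cyclopentadiene ring. Now go through it with me, atom by atom. Si6-C9 forms. Si6-C3 breaks.

What is the reactant? It is a five-membered carbon ring with two double bonds in it, and you find them between C7 and C8 and between C1 and C9. The remaining ring atom, C3, is the one ring carbon with no double bond, and it carries the silyl group, with Si6 at its centre, and one hydrogen.

What stands next to C3? On one side you have C9, which bears one hydrogen. On the other side you have C7, which bears the cyanomethyl group and no hydrogen. C8 and C1 bear one hydrogen each. So the atom that silicon leaves and the atom that silicon reaches are direct neighbours in the ring.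

What does the product look like? The same five carbons make up the ring. C9 now bears the silyl group and its one hydrogen, and it is now the ring carbon with no double bond. C3 keeps its hydrogen and has lost the silyl group.

What happens to the ring bonds? Four of the five change, so follow them one at a time. C3-C7 rises to a double bond. C1-C8 rises to a double bond. C9-C1 drops to a single bond. C8-C7 drops to a single bond. And the fifth? The link between C3 and C9 is drawn single on both sides of the arrow.

Where is the cyanomethyl group in all this? It stays on C7 in both structures, with the cyano carbon two bonds away from C7. That places the group next to C3, the atom that Si6 departs from, and two ring bonds away from C9, the atom where Si6 arrives. The silyl group keeps its three hydrogens throughout.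

Counted from the minimum at the reactant end of the path, the energies are electronic, at B3LYP-D3(BJ)/def2-SVP in the gas phase; how far a bond has come is measured by the share made of its change in Wiberg bond order from end to end of the path. This step's barrier is 13.6 kcal/mol and its reaction energy -0.3 kcal/mol. The saddle point in numbers: Si6-C9 2.16 Å (bond order 0.43) and Si6-C3 2.17 Å (bond order 0.41). On the mean the two forming and breaking bonds have come 51% of their way at the saddle point; the 152 steps of its class computed alike show a median of 51%, eight of ten between 49% and 54%: this step lies inside that span. Up to a reaction energy of +1.4 kcal/mol, their median, these steps make up the half with the lower reaction energies, with saddle points at a median of 50%; the other half at 52%: in this class the bonds have come less far at the saddle points of the steps with the lower reaction energies; this step is of the half with the lower reaction energies. Its class beside two others computed alike, in the order of their median reaction energies; each gives that median and the median of how far the bonds have come at the saddle points: a retro-Diels-Alder loss of dinitrogen from a 3,6-dihydropyridazine to a diene, 274 steps: -31.5 kcal/mol, 38%; a [2+2] cycloaddition of two ketenes to a 4-alkylidene beta-lactone (the diketene type), 251 steps: -30.8 kcal/mol, 33%; this step's class, 152 steps: +1.4 kcal/mol, 51%. In this step's class the bonds have come within 3 points of the class's median in eight of ten or more of the steps: so much to allow for on a next step of the class; less far the lower that next step's reaction energy.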